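`[Pd+:3](<-[P:6](c1ccccc1)(c1ccccc1)c1ccccc1)(<-[OH:1][B-:4]([c:2]1ccc(cc1)F)(O)O)[c:5]1nnc(c(C)c1)N1CCN(c2ncccn2)CC1>>[Pd:3](<-[P:6](c1ccccc1)(c1ccccc1)c1ccccc1)([c:2]1ccc(cc1)F)(<-[OH:1][B:4](O)O)[c:5]1nnc(c(C)c1)N1CCN(CC1)c1ncccn1` Pd3-C2 forms and C2-B4 breaks. What happens here is the transmetalation of an aryl boronate to palladium. Now to read the drawing. Pd3 carries triphenylphosphine through P6. Pd3 also holds a pyridazine ring through C5, and that ring carries a methyl group and a piperazine whose far nitrogen bears a pyrimidine. The remaining donor on Pd3 is the hydroxyl oxygen O1, which is also bonded to B4. Besides O1, B4 carries a pair of hydroxyl groups and, through C2, a para-fluorophenyl ring. The drawing puts the positive charge on Pd3 and the negative charge on B4. C2 already touches Pd3 at the start, though the drawing shows no bond between the two. Both energies and geometries were obtained with the neural network potential OrbMol v2.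

The forecaster judged the centre preorganised, with the strong carbon donor C5 opposite the weak oxygen donor O1 and the phosphine opposite the open site. The oxygen bridge held boron near the metal and the electron-rich fluorophenyl ring was already engaged with it, so the forecaster saw little reorganisation ahead and called for a low barrier, paid mainly in stretching C2-B4 while the ipso carbon slid into a true sigma bond. The charged borate seemed to hold a fairly weak, polarised bond to carbon, and the forecaster pictured boron relaxing toward trigonal geometry as a neutral boric acid held through O1. The para fluorine was taken to trim the nucleophilicity of the carbon a little, and the opposing phosphine was thought to resist a strong new bond, which kept the barrier from vanishing. In the gas phase, the forecaster reasoned, the charge separation between cationic palladium and anionic borate collapsed into a neutral complex with a strong bond from metal to aryl, a clearly exothermic outcome tempered by the phosphine and the loosely held boric acid. At the transition state the forecaster pictured Pd3-C2 as only a little beyond its final length and C2-B4 well stretched, with Pd3, C2 and B4 sharing a bridged arrangement.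

Now the calculation, point by point. The potential approximates ωB97M-V with def2-TZVPD. Geometry first. Around Pd3, C2 faces P6 and O1 faces C5 at the saddle. Pd3-C2 moves from 2.30 Å in the form it leaves to 2.13 Å at the saddle point and to 2.04 Å in the form it reaches. On the forming bond at the transition state the forecaster offered 2.20 Å, which is 0.07 Å too long. In the form it leaves C2-B4 is 1.66 Å, at the transition state 2.01 Å. The guess for the breaking bond at the saddle point, 1.90 Å, was 0.11 Å too short. Next, the boron end. The sum of the three oxygen-boron-oxygen angles at B4 moves from 329° through 343° at the transition state to 360°. B4-O1 runs from 1.56 Å through 1.48 Å at the saddle point to 1.39 Å. The angle Pd3-C2-B4 is 86° in the form it leaves and 77° at the saddle point. Then the groups that stay on the metal. At the saddle point Pd3-P6 measures 2.31 Å; it is 2.25 Å in the form it leaves and 2.37 Å in the form it reaches. Pd3-C5 is 1.98 Å in the form it leaves, 1.97 Å at the saddle and 1.97 Å in the form it reaches. Energies last. Counting starts at the starting form, in gas-phase electronic energy. The step climbs over a barrier of 10.4 kcal/mol. One starting conformer underlies the barrier. On the barrier the forecaster gave 8.0 kcal/mol, which is 2.4 kcal/mol too low. The second minimum sits 9.4 kcal/mol below the first. For end minus start the forecast was -20.0 kcal/mol, 10.6 kcal/mol too low. That leaves 19.8 kcal/mol for the reverse step. The earlier and later steps of the cycle were not computed.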